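Which groups sit at the atoms that react in `C[C:4](=[CH2:3])[CH-:2][N+:6](c1cccc(Cl)c1)=[CH2:7]>>C[C:4]1=[CH:2][N:6](c2cccc(Cl)c2)[CH2:7][CH2:3]1`? The reacting atoms run in a chain: C3, C4, C2, N6, C7. Each end of that chain is a methylene carbon, C3 at one end and C7 at the other. C4, next to C3, bears a methyl group. N6, next to C7, bears a chlorophenyl group with its chlorine meta to the nitrogen. C2 carries one hydrogen.

The step drawn here, read from left to right, is a 1,5-electrocyclisation of a C-vinyl azomethine ylide.

What is each molecule? The left-hand one is an open chain, neutral overall, with a formal negative charge on C2 and a formal positive charge on N6. It has two double bonds as drawn, one between N6 and C7 and one between C4 and C3. The right-hand one is an uncharged five-membered ring with one nitrogen among its ring atoms and one double bond.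

Which bond is new? C7-C3 forms. It joins the two ends of the chain, so the ring closes there.

Which bonds are gone? No link between two atoms is lost outright, and the change lies in the double bonds. C4-C3 drops to a single bond, and N6-C7 drops to a single bond. C2-C4 rises to a double bond, which lies inside the ring.

What becomes of the formal charges? Both are gone on the right-hand side.

The class is one in which one molecule becomes another; the geometries, the harmonic frequencies and the energies all come from one level, B3LYP-D3(BJ)/def2-SVP in the gas phase; each reaction energy is the difference between the reactant and the product, each at its lowest located minimum: what the product side has, less what the reactant side has; free energies are for ideal gases at 298.15 K, each species at 1 atm.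

This step's reaction energy: -46.9 kcal/mol in electronic energy, -44.8 kcal/mol in free energy; the correction is +2.1 kcal/mol.

The entropy term alone comes to +0.5 kcal/mol: as many molecules leave as entered, and what changes is mostly vibration; the rest of the correction, +1.6 kcal/mol, is zero-point energy and thermal enthalpy.

Whatever the class, over 14,077 computed steps in which one molecule becomes another, the largest with 26 non-hydrogen atoms, 0.0 kcal/mol is the median correction, and from -1.7 kcal/mol to +2.8 kcal/mol lie four in five; for a step whose class is not counted, that gives: the electronic reaction energy as it stands, margin 2.8 kcal/mol.

The 124 steps counted for this class have their median correction at +2.7 kcal/mol, and four in five of the corrections lie between +2.1 kcal/mol and +3.2 kcal/mol; this step lies at the lower end of that range.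

For a further step of the class: add 2.7 kcal/mol to its electronic reaction energy to obtain the one in free energy; margin 0.6 kcal/mol, as far as that range reaches from the median; the two margins come from how far the corrections scatter; the error of the level itself is in neither.

On this step the coarser rule adds nothing: -46.9 kcal/mol against -44.8 kcal/mol computed, 2.1 kcal/mol apart, inside the coarser rule's margin of 2.8 kcal/mol.

The class's rule, worked likewise: -46.9 kcal/mol plus 2.7 kcal/mol gives -44.2 kcal/mol, 0.6 kcal/mol from the computed -44.8 kcal/mol, inside the class's margin of 0.6 kcal/mol; on this step the class's rule is the closer of the two.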